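Start with what you can read off the drawing. One partner is `Brc1ccc([NH2+:8][BH3-:1])cc1`: B1 carries H1, and N8 carries H8 and the bromophenyl ring. The other partner is an aldehyde, and in the first member it is `COC[CH:6]=[O:2]`, with a methoxymethyl group on the carbonyl carbon C6. In the second member the aldehyde is `C1CC1[CH:6]=[O:2]`, with a cyclopropyl group on C6. What has been changed? One group, and it stands directly on C6, an atom that gains a bond. What must happen to the atoms? Here is the reaction of the methoxymethyl member as drawn: `Brc1ccc([NH2+:8][BH3-:1])cc1.COC[CH:6]=[O:2]>>Brc1ccc([NH:8][BH2:1])cc1.COC[CH2:6][OH:2]`. You can see that H1-C6 and H8-O2 form, while B1-H1 and H8-N8 break. The second member has the same four bonds.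

So what would you expect from the structures alone? The forecaster reasoned that the barrier should depend on the electrophilicity of C6. The forecaster thought that the bent ring bonds of the cyclopropyl group would donate weakly into the carbonyl and reduce that electrophilicity. It reasoned that the ether oxygen of the methoxymethyl group would draw density away from C6 and increase it. The forecaster expected the methoxymethyl member to have the lower barrier, and it guessed a size for the gap between the two.

Energies are given in electronic energy at ωB97M-V/def2-TZVP//B3LYP-D3(BJ)/def2-SVP in the gas phase and a barrier is counted from the separated molecules, unless something else is named. The blind forecast that the methoxymethyl member would have the lower barrier holds: the barrier in electronic energy above the separated molecules at ωB97M-V/def2-TZVP//B3LYP-D3(BJ)/def2-SVP in the gas phase for the cyclopropyl member, 6.7 kcal/mol, is higher than that for the methoxymethyl member, 4.2 kcal/mol. Now the size of the gap. The blind forecast of 2.5 kcal/mol for the gap by which the methoxymethyl member would lie below the other, both barriers taken in electronic energy above the separated molecules at ωB97M-V/def2-TZVP//B3LYP-D3(BJ)/def2-SVP in the gas phase, came out exactly right, which counts as a hit. For the pair as a whole, the barrier in electronic energy above the separated molecules at ωB97M-V/def2-TZVP//B3LYP-D3(BJ)/def2-SVP in the gas phase of the cyclopropyl member lies 2.5 kcal/mol above that of the methoxymethyl member.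

What do the two transition states look like? By bond order is meant the Wiberg bond order in the IAO basis, by charge the IAO charge, at B3LYP-D3(BJ)/def2-SVP. The transition state is early in both members. The group stands on C6. The bonds to ask about next are therefore H1-C6 and its partner B1-H1. At the transition state of the methoxymethyl member, B1-H1 and H1-C6 are about equally far along, and B1-H1 and H1-C6 are about equally far along at the transition state of the cyclopropyl member.

Now turn to H8, on the other side of the ring of moving atoms. At the transition state of the methoxymethyl member, H8-N8 and H8-O2 are about equally far along, and at the transition state of the cyclopropyl member, H8-O2 and H8-N8 are about equally far along. Setting the two sides of the cyclopropyl member against each other, you find that at the transition state of the cyclopropyl member, H8-O2 is less advanced than B1-H1, and at the transition state of the cyclopropyl member, H8-N8 is less advanced than B1-H1.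

What about O2, the atom that receives H8? The methoxymethyl member shows O2 with a charge of -0.52 e at the transition state of the methoxymethyl member, and the cyclopropyl member shows O2 with a charge of -0.54 e at the transition state of the cyclopropyl member. For the remaining measures, the two members are about the same in the mean share of their change in bond order that the four forming and breaking bonds have made, the charge on H8, the charge on N8, the charge on B1, the charge on H1, the charge on C6 and the synchronicity, all at the transition state.

Where does the step end? The reaction energy in electronic energy between the separate, relaxed molecules of the two sides at ωB97M-V/def2-TZVP//B3LYP-D3(BJ)/def2-SVP in the gas phase for the methoxymethyl member, -30.7 kcal/mol, is lower than that for the cyclopropyl member, -23.8 kcal/mol. One more look at the barriers, this time with the method that supplied the geometries: the barrier in electronic energy above the separated molecules at B3LYP-D3(BJ)/def2-SVP in the gas phase for the methoxymethyl member, -3.0 kcal/mol, is lower than that for the cyclopropyl member, 0.0 kcal/mol.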